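At the saddle point of this step, does the alcohol's hydrogen stand closer to its own oxygen or to the acetate?

The reaction as drawn is `C=C1O[C@@H](n2cc(F)c(=O)[nH]c2=O)[C@H]([OH:7])[C@@H]1O.Cn1cc[n+:6]([C:8](C)=O)c1.CC(=O)[O-:9]>>C=C1O[C@@H](n2cc(F)c(=O)[nH]c2=O)[C@H]([O:7][C:8](C)=O)[C@@H]1O.CC(=O)[OH:9].Cn1cc[n:6]c1`.

The change drawn is an acyl transfer from an acyl imidazolium ion to an alcohol, with a carboxylate taking the proton.

Which bonds change? O7-C8 forms and H7-O9 forms; C8-N6 breaks and O7-H7 breaks.

What stands around these atoms? The substrate carries a five-membered ring with one oxygen in it, a methylene group on that ring and a fluorouracil ring on another ring carbon. The carbon bearing O7 has the carbon with the fluorouracil ring on one side and a carbon with a second hydroxyl group on the other. C8 carries a methyl group and a carbonyl oxygen. N6 is the positively charged ring nitrogen of the imidazolium, and O9 is an oxygen of the negatively charged acetate.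

Where, then, is H7 in the transition state? In the reactant H7 is bonded to O7, with an O7-H7 distance of 1.00 Å at the path's start. The transition state has O7-H7 of length 1.40 Å in the transition structure and an H7-O9 distance of 1.07 Å at the transition state. For the bonds, the bond orders are Wiberg values, taken from GFN2-xTB. The same structure has a bond order of 0.21 for O7-H7 at the saddle and a bond order of 0.63 for H7-O9. The product has H7-O9 of length 0.97 Å at the path's product end.

What of C8, which has to bond to O7 and part from N6? The reactant has C8-N6 measuring 1.46 Å at the reactant end of the path. The transition state has a C8-N6 length of 1.50 Å in the transition structure and an O7-C8 distance of 2.04 Å in the transition structure. Around C8 in that structure, the computation yields a bond order of 0.85 for C8-N6 and a bond order of 0.28 for O7-C8. The product has an O7-C8 length of 1.35 Å at the product end of the path.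

How high does this transition state stand? For the energies, values are gas-phase electronic energy, measured from the starting minimum; at the reactant end the molecules lie together as a single complex. OrbMol v2 (a neural network potential) gave energies and structures. The potential stands in for ωB97M-V/def2-TZVPD. A small network trained on like steps at the potential's target DFT level corrected each electronic energy. The step faces an activation barrier of 10.4 kcal/mol. Only one starting conformer and arrangement of the partners was followed.

And where do the products lie? The balance of the step is a reaction energy of -11.9 kcal/mol between the minima at either end, the products staying together as one complex. Electronic energies hold no zero-point energy, while a hydrogen moves in this step. The drawing leaves out a hydrogen bond from a hydroxyl hydrogen that stays on its atom to a carbonyl oxygen (one bond from C8), present at the saddle point and at the end. The path ends with the imidazole off the carbon, and a shallow adduct in between cannot be ruled out at the reference level.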